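`N#C[C@@H:7]1[C:9](=O)[CH:6]=[C:3]1c1ccc([N+](=O)[O-])cc1`

Start with the groups, and keep your eye on the ring atoms. On C7 sits a cyano group, along with one hydrogen. Beside C7 stands the carbonyl carbon C9, and on the other side of C7 stands C3, which carries the nitrophenyl group. C6 bears one hydrogen and lies between C3 and C9. Here is the whole step as drawn: `N#C[C@@H:7]1[C:9](=O)[CH:6]=[C:3]1c1ccc([N+](=O)[O-])cc1>>N#C/[CH:7]=[C:3](\c1ccc([N+](=O)[O-])cc1)[CH:6]=[C:9]=O`.

What do you see when you compare the two sides? The reactant's ring has four members, and the product has no such ring. Which bond has to go? C9-C7 breaks. The neighbours then change as well: C9-C6 rises to a double bond, C3-C7 rises to a double bond, and C6-C3 drops to a single bond. Do the substituents move? No: the cyano group stays on C7, the nitrophenyl group stays on C3, and the oxygen stays on C9.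

The step drawn here, read from left to right, is an electrocyclic ring opening of a cyclobutenone to a vinylketene.

The saddle point and the minima on both sides were optimised at B3LYP-D3(BJ)/def2-SVP. The levels ωB97X-D/def2-SVP and ωB97X-D/6-311+G(d,p) are single points on those geometries. Now you have questions to put. How high is the barrier at each level? What is the reaction energy at each? And what shift separates each level from the geometry's own?

What follows is electronic energy at B3LYP-D3(BJ)/def2-SVP in the gas phase wherever nothing else is named, with each barrier counted from the reactant at its lowest located minimum. Where do we begin? The calculation gives a 17.7 kcal/mol barrier at B3LYP-D3(BJ)/def2-SVP in the gas phase, in electronic energy, above the reactant at its lowest located minimum. Now take the second functional on the same basis set: on those geometries, the calculation yields a 23.2 kcal/mol barrier at ωB97X-D/def2-SVP//B3LYP-D3(BJ)/def2-SVP in the gas phase, in electronic energy, above the reactant at its lowest located minimum. And with the remaining basis set? On the same geometries, the result is a 22.2 kcal/mol barrier at ωB97X-D/6-311+G(d,p)//B3LYP-D3(BJ)/def2-SVP in the gas phase, in electronic energy, above the reactant at its lowest located minimum.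

Now turn to the other end of the path: how do reactant and product stand to each other? The optimised structures give a reaction energy of -6.5 kcal/mol at B3LYP-D3(BJ)/def2-SVP in the gas phase, in electronic energy, between the reactant and the product, each at its lowest located minimum. Taking the levels in the same order, the next value is a reaction energy of -1.8 kcal/mol at ωB97X-D/def2-SVP//B3LYP-D3(BJ)/def2-SVP in the gas phase, in electronic energy, between the reactant and the product, each at its lowest located minimum, and the remaining one is a reaction energy of -3.4 kcal/mol at ωB97X-D/6-311+G(d,p)//B3LYP-D3(BJ)/def2-SVP in the gas phase, in electronic energy, between the reactant and the product, each at its lowest located minimum.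

That leaves the shifts, and you take them in the same order. In electronic energy in the gas phase, the change from B3LYP-D3(BJ)/def2-SVP to ωB97X-D/def2-SVP//B3LYP-D3(BJ)/def2-SVP raises the barrier, counted from the reactant at its lowest located minimum, by 5.5 kcal/mol. And for the remaining level, in electronic energy in the gas phase, the change from B3LYP-D3(BJ)/def2-SVP to ωB97X-D/6-311+G(d,p)//B3LYP-D3(BJ)/def2-SVP raises the barrier, counted from the reactant at its lowest located minimum, by 4.5 kcal/mol.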